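The forecaster saw this and nothing else: `C1[C@H]([C@@H](C=C[C@]1([C@@]([NH+:10]1CCCC1)(OCC(F)(F)F)[O-:4])OCc1cccc(c1)F)O)O.[c:2]1(cccc[nH:3]1)=[O:5]>>O(Cc1cc(ccc1)F)[C@]1(C=C[C@@H](O)[C@H](O)C1)[C@@]([N:10]1CCCC1)(OCC(F)(F)F)[OH:4].c1ccc[c:2]([n:3]1)[OH:5]`.

The forecaster pictured the pyridone as a shuttle with two working ends. As drawn, the step is a proton relay via 2-pyridone which converts a zwitterionic tetrahedral adduct into the neutral form.

I read the atoms for myself. In the substrate, O4 carries the negative charge. N10 carries H10 and the positive charge. In the pyridone, N3 carries H3 and C2 carries O5. In the products, the former H3 sits on O4 and the former H10 sits on O5. N10 is neutral there. O4-H3 and H10-O5 form. N10-H10 and N3-H3 break. So I have four bonds and two hydrogens to track.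

Now the forecaster's reasoning, one step at a time. The forecaster reasoned that the separated charges would be very poorly stabilised in the gas phase. The forecaster assumed that O4 would be pulling on H3 in the reactants. It assumed that O5 would be pulling on H10 there too. It judged that little reorganisation would be needed. It concluded that the barrier should be low.

Then the two hydrogens. The forecaster thought the trifluoroethoxy group and the ammonium centre would temper the basicity of O4 somewhat. It reasoned that O4 would remain by far the strongest base present. The forecaster argued that O4 would be the driving force. So H3 should be well advanced at the transition state, with N3-H3 considerably stretched. The forecaster pictured negative charge building on the pyridone. That should make O5 more basic and let it begin to draw H10. The forecaster expected N10-H10 to be only moderately stretched at the transition state.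

I have three commitments to check: one barrier and two lengths. I take them one at a time.

The source of both geometries and energies is a neural network potential, OrbMol v2. Barriers start from the minimum on the reactant side, in gas-phase electronic energy; at the reactant end the molecules form one complex.

How high is the step? The calculation returns a 5.4 kcal/mol barrier. The blind forecast of 3.0 kcal/mol for the barrier came out 2.4 kcal/mol too low. Next comes a reaction energy that comes to -0.8 kcal/mol between the path's two minima, where the products stay together as one complex. Just one starting arrangement and conformer of the partners was followed.

Now the two bonds that form. The bond orders are Wiberg values, from GFN2-xTB. I note O4-H3 measuring 1.13 Å at the saddle point and H10-O5 at 1.45 Å at the transition state. I set these beside O4-H3 at 0.99 Å at the path's product end and H10-O5 at 1.00 Å at the path's product end. I also write down a bond order of 0.52 for O4-H3 in the transition structure and a bond order of 0.22 for H10-O5. In the pyridone I find a bond order of 1.38 for O5-C2.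

Now the two bonds that break. I take the ammonium side and note a bond order of 0.65 for N10-H10. I set N10-H10 at 1.04 Å at the path's reactant end beside an N10-H10 distance of 1.12 Å at the transition state. The forecast of 1.13 Å for N10-H10 was 0.01 Å too long.

One bond remains, on the pyridone side. I note a bond order of 0.34 for N3-H3. I set N3-H3 at 1.05 Å in the path's first minimum beside N3-H3 at 1.38 Å in the transition state. The guess of 1.30 Å for N3-H3 proved 0.08 Å too short. The potential was trained to match ωB97M-V in def2-TZVPD. To agree with DFT on similar steps, the energy of the saddle point was lowered by three tenths of a kcal/mol. Electronic energies include no zero-point energy, while a hydrogen moves in this step.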